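Groups at the reacting atoms first, straight off the drawing: `C[N+:8](=[CH2:5])[C-:6](C#N)[C:7](C1CC1)=[O:2]>>C[N:8]1[CH2:5][O:2][C:7](C2CC2)=[C:6]1C#N`. As drawn, from left to right, this step is a ring closure of an acyl azomethine ylide to a 4-oxazoline. The left side is an open chain carrying two formal charges. N8 has the plus charge, a methyl group and a double bond to the methylene end C5. C6 has the minus charge and a cyano group, and it sits between N8 and the carbonyl carbon C7. C7 bears a cyclopropyl ring, and O2 is its carbonyl oxygen. C5-O2 forms, joining the methylene end to the carbonyl oxygen, and this closes a five-membered ring of N8, C5, O2, C7 and C6. N8-C5 drops to a single bond, C7-O2 drops to a single bond, and C6-C7 rises to a double bond. The product is neutral: C5 now bears N8 and O2, and the cyano and cyclopropyl groups sit on the two carbons of the new ring double bond. Geometries from B3LYP-D3(BJ)/def2-SVP; on them electronic energies in the gas phase, barriers from the reactant at its lowest located minimum. At B3LYP-D3(BJ)/def2-SVP this step's barrier is 10.0 kcal/mol, at B3LYP-D3(BJ)/def2-TZVP 9.7 kcal/mol: a move by -0.3 kcal/mol. The median move among 55 steps of its class computed alike is -0.4 kcal/mol; eight of ten are found in the span from -1.2 kcal/mol to +0.2 kcal/mol: this step lies inside that span. The class's median move is small, -0.4 kcal/mol, so it is the allowance that counts; what carries over to a next step computed alike is the barrier at B3LYP-D3(BJ)/def2-SVP plus the class's median, with an allowance of 0.8 kcal/mol, as an estimate of the barrier at B3LYP-D3(BJ)/def2-TZVP: the sum lay that near in eight of ten or more of the steps counted. With nothing added this step's barriers at B3LYP-D3(BJ)/def2-SVP and at B3LYP-D3(BJ)/def2-TZVP lie 0.3 kcal/mol apart; the class's median added gives a sum of 9.6 kcal/mol, 0.1 kcal/mol away: within the allowance. This step belongs to the 55 steps counted.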